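The question: for the reaction `FC(F)(F)/[CH:5]=[CH:7]/[CH:1]=[CH2:2].Fc1cc(F)cc(C[CH:3]=[O:9])c1>>Fc1cc(F)cc(C[C@@H:3]2[C@@H:5](C(F)(F)F)[CH:7]=[CH:1][CH2:2][O:9]2)c1` and its five relatives, which differ in the group on C5, which quantity changes from member to member along with the barrier?

Two bonds have to be made, C5-C3 and C2-O9. C5 and C2 are the two end carbons of the diene, C3 is the aldehyde carbon and O9 the aldehyde oxygen. In the same step C3-O9, C5-C7 and C1-C2 each drop to a single bond, and C7-C1 rises to a double bond. At the transition state the reacting atoms form a ring of six atoms in every member.

The product `Fc1cc(F)cc(C[C@H:3]2[O:9][CH2:2][CH:1]=[CH:7][C@@H:5]2C(F)(F)F)c1` keeps that ring. Read around it, the ring runs from O9 to C3, C5, C7, C1 and C2 and back to O9. C3 and C5 are neighbours in the ring, so the side chain on C3 and the group on C5 stand on adjacent ring atoms. O9 sits between C3 and C2, and the ring double bond C7-C1 lies next to C5.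

The aldehyde `[O:9]=[CH:3]Cc1cc(F)cc(F)c1` is the same throughout. Its C3 carries one hydrogen and a methylene link to a benzene ring with two fluorine atoms, both meta to that link. All the variation sits in the diene, on C5, the atom that takes up the new bond to C3. C2, at the other end of the diene, bears two hydrogens in every member, and C7 and C1 bear one each.

As drawn, the members fall into three groups. In the hydrogen member, `[CH2:5]=[CH:7][CH:1]=[CH2:2]`, C5 is a plain methylene end. In the fluoro, chloro and bromo members, `[CH2:2]=[CH:1]/[CH:7]=[CH:5]/F`, `[CH2:2]=[CH:1]/[CH:7]=[CH:5]/Cl` and `[CH2:2]=[CH:1]/[CH:7]=[CH:5]/Br`, the atom on C5 is a halogen. In the methyl and trifluoromethyl members, `[CH2:2]=[CH:1]/[CH:7]=[CH:5]/C` and `[CH2:2]=[CH:1]/[CH:7]=[CH:5]/C(F)(F)F`, the atom on C5 is a carbon, which bears three hydrogens in the one and three fluorines in the other.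

What stands open is how high each barrier is and what goes along with it. The setting, unless another is named: electronic energy, ωB97M-V/def2-TZVP//B3LYP-D3(BJ)/def2-SVP, the gas phase, with a barrier measured from the separated molecules. Each member's transition state is the exo one; the endo paths are not compared here.

The reaction energy comes up for examination here. The hydrogen member, with two hydrogens on C5, has a reaction energy of -29.2 kcal/mol in electronic energy between the separate, relaxed molecules of the two sides at ωB97M-V/def2-TZVP//B3LYP-D3(BJ)/def2-SVP in the gas phase for the hydrogen member. Of the two members with carbon on C5, the methyl member has a reaction energy of -27.9 kcal/mol in electronic energy between the separate, relaxed molecules of the two sides at ωB97M-V/def2-TZVP//B3LYP-D3(BJ)/def2-SVP in the gas phase for the methyl member. The computed counterpart with three fluorines on that carbon is a reaction energy of -29.9 kcal/mol in electronic energy between the separate, relaxed molecules of the two sides at ωB97M-V/def2-TZVP//B3LYP-D3(BJ)/def2-SVP in the gas phase for the trifluoromethyl member. Turning to the halogens, the fluoro group on C5 brings a reaction energy of -30.3 kcal/mol in electronic energy between the separate, relaxed molecules of the two sides at ωB97M-V/def2-TZVP//B3LYP-D3(BJ)/def2-SVP in the gas phase for the fluoro member. The chloro group brings a reaction energy of -30.9 kcal/mol in electronic energy between the separate, relaxed molecules of the two sides at ωB97M-V/def2-TZVP//B3LYP-D3(BJ)/def2-SVP in the gas phase for the chloro member. The bromo group brings a reaction energy of -31.8 kcal/mol in electronic energy between the separate, relaxed molecules of the two sides at ωB97M-V/def2-TZVP//B3LYP-D3(BJ)/def2-SVP in the gas phase for the bromo member.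

With these six values in view, across the series the barrier in electronic energy above the separated molecules at ωB97M-V/def2-TZVP//B3LYP-D3(BJ)/def2-SVP in the gas phase goes up as the reaction energy in electronic energy between the separate, relaxed molecules of the two sides at ωB97M-V/def2-TZVP//B3LYP-D3(BJ)/def2-SVP in the gas phase goes up. A line through the 6 members gives the barrier in electronic energy above the separated molecules at ωB97M-V/def2-TZVP//B3LYP-D3(BJ)/def2-SVP in the gas phase a slope of 0.6 kcal/mol per kcal/mol against the reaction energy in electronic energy between the separate, relaxed molecules of the two sides at ωB97M-V/def2-TZVP//B3LYP-D3(BJ)/def2-SVP in the gas phase, with r squared 0.86 and a scatter of 0.3 kcal/mol. One way to test a line is to leave a member out and ask where the others place it. The member left out here is methyl. A line against the reaction energy in electronic energy between the separate, relaxed molecules of the two sides at ωB97M-V/def2-TZVP//B3LYP-D3(BJ)/def2-SVP in the gas phase that was fitted without the methyl member puts the barrier in electronic energy above the separated molecules at ωB97M-V/def2-TZVP//B3LYP-D3(BJ)/def2-SVP in the gas phase of that member at 24.9 kcal/mol, which came out 0.7 kcal/mol too low.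

Now the barriers, in pairs of members. In the calculation, the barrier in electronic energy above the separated molecules at ωB97M-V/def2-TZVP//B3LYP-D3(BJ)/def2-SVP in the gas phase for the methyl member, 25.6 kcal/mol, is higher than that for the hydrogen member, 24.3 kcal/mol. Among the heavier halogens, the barrier in electronic energy above the separated molecules at ωB97M-V/def2-TZVP//B3LYP-D3(BJ)/def2-SVP in the gas phase for the bromo member, 23.2 kcal/mol, and that for the chloro member, 23.6 kcal/mol, are about the same. The last pair joins a member with carbon on C5 to one with a halogen there: the barrier in electronic energy above the separated molecules at ωB97M-V/def2-TZVP//B3LYP-D3(BJ)/def2-SVP in the gas phase for the trifluoromethyl member, 23.8 kcal/mol, and that for the fluoro member, 24.4 kcal/mol, are about the same. Across all six members the computed barriers span a range of 2.4 kcal/mol between the lowest and the highest value of the barrier in electronic energy above the separated molecules at ωB97M-V/def2-TZVP//B3LYP-D3(BJ)/def2-SVP in the gas phase in the series.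

The next quantity is a distance. C5-C3 is the new bond at the carbon that bears the group, and the optimised structures give its length at the transition state: in rising order of the length of C5-C3 at the transition state: the fluoro member, 2.05 Å, and the hydrogen member, 2.05 Å, about the same; the chloro member, 2.09 Å, and the methyl member, 2.09 Å, and the bromo member, 2.10 Å, about the same; the trifluoromethyl member, 2.14 Å. And does this distance go along with the barrier?

Among the six members, in three of the five pairs that differ in both, the lower barrier in electronic energy above the separated molecules at ωB97M-V/def2-TZVP//B3LYP-D3(BJ)/def2-SVP in the gas phase goes with the longer C5-C3 distance at the transition state, in the other two with the shorter: the two do not go one way together; in two further pairs the barrier differs though that distance does not.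

The other new bond is C2-O9, at the carbon that bears two hydrogens in every member. The three halogen members show C2-O9 measuring 2.03 Å at the transition state of the fluoro member, C2-O9 measuring 1.99 Å at the transition state of the chloro member and C2-O9 measuring 1.99 Å at the transition state of the bromo member. The remaining three show C2-O9 measuring 2.05 Å at the transition state of the hydrogen member, C2-O9 measuring 2.00 Å at the transition state of the methyl member and C2-O9 measuring 1.98 Å at the transition state of the trifluoromethyl member.

Distances leave open how far the bonding has come. The bond orders are of Wiberg's kind, in the IAO basis, at B3LYP-D3(BJ)/def2-SVP. How far have the two new bonds come at the saddle point? For the two members with carbon on C5, on average the two forming bonds stand at 43% of their change in bond order at the transition state of the methyl member, and on average the two forming bonds stand at 41% of their change in bond order at the transition state of the trifluoromethyl member. As for the position of the saddle point on the path, the transition state is central in all six members.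

How evenly do the two new bonds form? The members with hydrogen or carbon on C5 show a synchronicity of 0.86 at the transition state of the hydrogen member, a synchronicity of 0.91 at the transition state of the methyl member and a synchronicity of 0.96 at the transition state of the trifluoromethyl member. The halogen members show a synchronicity of 0.88 at the transition state of the fluoro member, a synchronicity of 0.92 at the transition state of the chloro member and a synchronicity of 0.93 at the transition state of the bromo member.

That brings the answer back to the quantity examined at the start. Does the reaction energy go along with the barrier here?

Among the six members, in every pair that differs in both, the lower barrier in electronic energy above the separated molecules at ωB97M-V/def2-TZVP//B3LYP-D3(BJ)/def2-SVP in the gas phase goes with the lower reaction energy between the separate, relaxed molecules of the two sides.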